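Both paths start from the same two molecules, `[CH:1]#[N+:2][CH2-:5]` and `C/[CH:7]=[CH:8]/C=O`. Both end in a five-membered ring that carries a methyl group and an aldehyde group on neighbouring carbons. Look at what each partner brings. The molecule with the nitrogen offers two carbon ends, C1 and C5, with N2 between them. The other offers a carbon-carbon double bond, with the methyl group on C7 and the aldehyde group on C8. Two bonds form on either path, and none is cut. C7-C8 drops to a single bond on both paths. The carbon-nitrogen triple bond of the starting molecule ends as a double bond in the ring.

The fork is a matter of pairing the ends. Path 1 is `[CH:1]#[N+:2][CH2-:5].C/[CH:7]=[CH:8]/C=O>>C[C@@H:7]1[CH:1]=[N:2][CH2:5][C@H:8]1C=O`: C1-C7 forms, C5-C8 forms, and the product is `C[C@@H]1C=NC[C@H]1C=O`. Path 2 is `[CH:1]#[N+:2][CH2-:5].C/[CH:7]=[CH:8]/C=O>>C[C@@H:7]1[CH2:5][N:2]=[CH:1][C@H:8]1C=O`: C1-C8 forms, C5-C7 forms, and the product is `C[C@@H]1CN=C[C@H]1C=O`. Both rings hold the same kinds of atoms in different places. In the product of path 1, the carbon with the methyl group is bonded to the carbon of the double bond to nitrogen, and the carbon with the aldehyde group is bonded to the methylene group. In the product of path 2, those two neighbours are swapped.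

A chemist planning to make one of these rings has three questions. What do the two transition states look like? Which pairing comes to the lower barrier? Do the two products differ in reaction energy?

Start with the new bonds. For the question of how far each has come, the bond orders are of Wiberg's kind, in the IAO basis, at B3LYP-D3(BJ)/def2-SVP. Path 1 pairs C1 with C7 and C5 with C8. In the optimised structure, C1-C7 at the transition state of path 1, 2.29 Å, is shorter than C5-C8, 2.65 Å. In bond order, C1-C7 has covered 29% of the way to its product bond order at the transition state of path 1, and C5-C8 has covered 16% of the way to its product bond order.

Now the other pairing, with the same two ends sent to the opposite carbons. In its optimised structure, C1-C8 at the transition state of path 2, 2.49 Å, is longer than C5-C7, 2.39 Å. Again in bond order, C1-C8 has covered 19% of the way to its product bond order at the transition state of path 2, and C5-C7 has covered 28% of the way to its product bond order.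

With both structures in hand, the energies come next. Energies are given in electronic energy at ωB97M-V/def2-TZVP//B3LYP-D3(BJ)/def2-SVP in the gas phase, unless something else is named, and a barrier is counted from the separated molecules. For the two transition states, going from path 2 to path 1 lowers the barrier in electronic energy above the separated molecules at ωB97M-V/def2-TZVP//B3LYP-D3(BJ)/def2-SVP in the gas phase by 2.3 kcal/mol, from 5.7 kcal/mol to 3.4 kcal/mol. On those barriers, path 1 is favoured over path 2, of the paths computed.

What sets the two transition states apart? Place on the reaction coordinate is one thing to ask about. Here the transition state is early in both paths. The products are the next thing to compare. For the two rings, the reaction energy in electronic energy between the separate, relaxed molecules of the two sides at ωB97M-V/def2-TZVP//B3LYP-D3(BJ)/def2-SVP in the gas phase on path 2, -70.7 kcal/mol, and that on path 1, -71.5 kcal/mol, are about the same.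

A second pair of barriers comes from the method behind the optimised structures. With that method, the barrier in electronic energy above the separated molecules at B3LYP-D3(BJ)/def2-SVP in the gas phase on path 1, 0.6 kcal/mol, is lower than that on path 2, 3.0 kcal/mol.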